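A: Take the reactant end of the path, where every bond stands as drawn: `C[S@:1](=[O:5])[CH2:2][CH2:7]C(F)(F)C(F)(F)F>>C[S:1][OH:5].FC(F)(F)C(F)(F)[CH:7]=[CH2:2]`.

B: Walk me through the left side.

A: S1 carries a methyl group, O5 and C2. C2 is joined to C7, and C7 holds H7 and the pentafluoroethyl group. C2 carries two hydrogens, and C7 carries H7 and one further hydrogen.

B: Now the right side.

A: Two molecules stand there. S1 keeps its methyl group and O5, and the former H7 now sits on O5: `CSO`. C7 and C2 are joined by a double bond in the second molecule, with the pentafluoroethyl group still on C7: `[CH2:2]=[CH:7]C(F)(F)C(F)(F)F`. In that molecule C2 keeps its two hydrogens and C7 its one.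

A: As drawn, from left to right, this step is a sulfoxide syn elimination.

B: Name the bonds that change.

A: H7-O5 forms. H7-C7 breaks, and C2-S1 breaks. C7-C2 rises to a double bond, and S1-O5 drops to a single bond. The atoms in play are S1, O5, H7, C7 and C2.

B: Then I want the conventions before any figures.

A: What follows is electronic energy at B3LYP-D3(BJ)/def2-SVP in the gas phase wherever nothing else is named, with each barrier counted from the minimum at the reactant end of the path. The bond orders are of Wiberg's kind, in the IAO basis.

B: H7 moves from C7 to O5 in this step, and S1 parts from C2. Where do H7 and C2-S1 stand at a point on the way up?

A: Look at H7 and at C2-S1: 26% into the stretch of the path in which the bonds change, the electronic energy at B3LYP-D3(BJ)/def2-SVP in the gas phase stands at 16.1 kcal/mol above the minimum at the reactant end of the path; H7-O5 is 1.53 Å long (bond order 0.18), H7-C7 is 1.15 Å long (0.72), C2-S1 is 2.24 Å long (0.65).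

B: Where does the transition state lie?

A: The transition state comes at 36% of the stretch of the path in which the bonds change. The calculation puts the climb to it at a 21.6 kcal/mol barrier in electronic energy above the minimum at the reactant end of the path at B3LYP-D3(BJ)/def2-SVP in the gas phase. Beside it stands a 32.2 kcal/mol barrier in electronic energy above the minimum at the reactant end of the path at ωB97M-V/def2-TZVP//B3LYP-D3(BJ)/def2-SVP in the gas phase.

B: How far have the bond changes come there?

A: Judged by how far the bond changes have come at the transition state, 51% on average (under 40% early, over 60% late), the transition state is central; the per cent of the stretch says where it lies on the way, which is another measure.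

B: Do H7-O5 and H7-C7 change together, or one after the other?

A: Along the path H7-C7 and H7-O5 change together. At the transition state, H7-O5 and H7-C7 are about equally far along.

B: And what of C2-S1?

A: C2-S1 reaches half of its change at 38% of the stretch of the path in which the bonds change.

B: Stay with H7-O5 and C2-S1 on the far side of the saddle point. What do they show there?

A: Read H7-C7 with them: 74% into the stretch of the path in which the bonds change, the electronic energy at B3LYP-D3(BJ)/def2-SVP in the gas phase stands at 12.5 kcal/mol above the minimum at the reactant end of the path; H7-O5 is 0.99 Å long (bond order 0.79), H7-C7 is 1.91 Å long (0.07), C2-S1 is 2.70 Å long (0.15). The point at 74% of that stretch is not the path's end: its energy stands 4.7 kcal/mol above the minimum at the product end of the path. The step carries a 7.8 kcal/mol reaction energy in electronic energy between the minima at the two ends of the path at B3LYP-D3(BJ)/def2-SVP in the gas phase. Oxidised sulfur needs a larger basis than def2-SVP. On the same geometries the more reliable ωB97M-V/def2-TZVP gives this step a reaction energy of +17.1 kcal/mol.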